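`Fc1c(F)c(F)c([C@@H:2]([F:4])[CH2:7][SiH3:9])c(F)c1F>>Fc1c(F)c(F)c([CH:2]=[CH2:7])c(F)c1F.[F:4][SiH3:9]`

`c1ccc([C@H:2]([F:4])[CH2:7][SiH3:9])nc1>>[F:4][SiH3:9].c1ccc([CH:2]=[CH2:7])nc1`

As drawn, from left to right, either reaction is a four-centre beta-elimination of a 2-substituted ethylsilane.

The single change between the two structures is the group on C2: the pentafluorophenyl member carries a pentafluorophenyl ring there, and the 2-pyridyl member carries a 2-pyridyl ring. Each ring has six atoms. In the pentafluorophenyl member all six are carbon, and the five that are not bonded to C2 each bear a fluorine atom. In the 2-pyridyl member five are carbon and one is nitrogen, and this nitrogen stands next to the ring carbon bonded to C2. The rest of the reactant is drawn alike in both members. C2 bears F4, one hydrogen and the ring, and it is bonded to the methylene carbon C7, which bears the silyl group through Si9. The same bonds change in both reactions: Si9-F4 forms, while Si9-C7 and C2-F4 break. C7-C2, single in the reactant, rises to a double bond. The varied ring is thus attached directly to a reacting atom, C2, which loses its bond to F4. Each reaction gives two molecules. One is fluorosilane, common to both members and built from Si9, F4 and the three hydrogens on silicon. The other holds C2 and C7 as a vinyl group on the ring: pentafluorostyrene from the pentafluorophenyl member, and a vinylpyridine with the vinyl group next to the ring nitrogen from the 2-pyridyl member.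

A gap is called only where it is larger than 1.0 kcal/mol; no structure is optimised anew for the other kind of energy: geometries and harmonic frequencies are those of B3LYP-D3(BJ)/def2-SVP; the level and the medium stay the same throughout: B3LYP-D3(BJ)/def2-SVP, in the gas phase; a barrier means, for both members, the height above the reactant at its lowest located minimum; for the free energies every molecule counts as an ideal gas at 1 atm and 298.15 K.

The barriers in electronic energy are 32.8 kcal/mol for the pentafluorophenyl member and 34.8 kcal/mol for the 2-pyridyl member: the two lie 2.0 kcal/mol apart, and the pentafluorophenyl member has the lower barrier.

In free energy, the pentafluorophenyl member has a barrier of 31.9 kcal/mol and the 2-pyridyl member one of 32.8 kcal/mol, a gap of 0.9 kcal/mol: too close to call.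

Going from electronic energy to free energy, the barrier of the pentafluorophenyl member moves by -0.9 kcal/mol, that of the 2-pyridyl member by -2.0 kcal/mol; the gap between the two, counted as the 2-pyridyl member's barrier less the pentafluorophenyl member's, changes from +2.0 kcal/mol to +0.9 kcal/mol, by 1.1 kcal/mol.

For the 174 pairs counted in this class, which 131 reactions make up, 1.3 kcal/mol is the median size of a barrier's move and 0.6 kcal/mol that of a gap's; eight of ten gaps move by 1.2 kcal/mol or less; where the gap is called in electronic energy, in 141 pairs, the order holds in free energy in 125, turns in none and is too close to call in 16; this pair is one of those counted.

When a further pair of the class is taken up, take the gap in electronic energy as the estimate of the gap in free energy, usually to within 1.2 kcal/mol; a single barrier is another matter: its median move, 1.3 kcal/mol, is at least twice the gap's, 0.6 kcal/mol; how true the harmonic treatment is lies outside these numbers.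

With 1.1 kcal/mol, the move of this pair's gap lies within the allowance of 1.2 kcal/mol; and the order that is called in electronic energy cannot be called in free energy.

How often such an estimate holds was counted on some computed cases of the class; for further cases it may hold less often.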